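`O[C:3](O)=[NH:7].C=[C:5]=[CH:6][CH2:4]C`

The ring of reacting atoms at the saddle point has six members, C3, C5, C6, C4, H4 and N7, in this step: `O[C:3](O)=[NH:7].C=[C:5]=[CH:6][CH2:4]C>>C=[C:5](/[CH:6]=[CH:4]\C)[C:3](O)(O)[NH2:7]`. A class here gathers steps in which the same bonds change; in this step a carbon-carbon bond forms, a hydrogen-nitrogen bond forms, a carbon-hydrogen bond breaks, a carbon-carbon single bond becomes a double bond, a carbon-carbon double bond becomes a single bond and a carbon-nitrogen double bond becomes a single bond; its fellow members are steps that start from two molecules, from a public data set, recomputed here. In the steps of one class the same bonds change and the same ones share an atom; the members have at most 10 non-hydrogen atoms. The one-carbon molecule, `O[C:3](O)=[NH:7]`, has C3 carrying two hydroxyl groups and a double bond to N7, and N7 carries one hydrogen. The five-carbon molecule, `C=[C:5]=[CH:6][CH2:4]C`, is an open chain with two double bonds that share C5: one runs from C5 to a methylene end, the other from C5 to C6. C6 bears one hydrogen and a single bond to C4. C4 bears a methyl group and two hydrogens, and one of those two is H4. C3-C5 forms and joins the two molecules at the middle carbon of the cumulated pair. N7-H4 forms and C4-H4 breaks, in the same step. C5-C6 drops to a single bond, C6-C4 rises to a double bond, and C3-N7 drops to a single bond. In the product, `C=[C:5](/[CH:6]=[CH:4]\C)[C:3](O)(O)[NH2:7]`, C3 bears two hydroxyl groups, the amino group of N7 and C5; C5 bears C3, C6 and the methylene end; and the new double bond between C6 and C4 is drawn cis. B3LYP-D3(BJ)/def2-SVP for energies, geometries and harmonic frequencies alike, ideal gases at 298.15 K and 1 atm each; in this class two molecules meet at the saddle point, and barriers count from the separated molecules. From electronic to Gibbs free energy a barrier adds three changes: zero-point energy, thermal enthalpy, and entropy times minus the temperature. This step has an electronic barrier of 36.6 kcal/mol; in free energy it stands at 46.9 kcal/mol: a correction of +10.3 kcal/mol. At the saddle point the two partners travel and tumble as one body; the free motion that is lost shows in the entropy term, +12.7 kcal/mol by itself. In the 34 steps counted for this class the median correction is +11.7 kcal/mol, four in five from +10.7 kcal/mol to +12.2 kcal/mol; this step's correction lies under that range. Adding 11.7 kcal/mol to the electronic barrier of each of these steps gave the one in free energy to within 1.0 kcal/mol in at least four cases in five: the margin to keep. 36.6 kcal/mol plus 11.7 kcal/mol makes 48.3 kcal/mol; computed: 46.9 kcal/mol; the gap, 1.4 kcal/mol, lies outside the margin. This step's electronic barrier is better taken from ωB97M-V/def2-TZVP, which on the same geometries gives 46.9 kcal/mol.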